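Start with what hangs on the reacting atoms of this step: `Brc1ccc([CH2:1][OH:6])cc1.C/[CH:7]=[N:8]/C>>Brc1ccc([CH:1]=[O:6])cc1.C[CH2:7][NH:8]C`. What sits on C1? This carbon carries O6 with its hydrogen H6, the hydrogen H1, one further hydrogen and a benzene ring, and that ring bears a bromine atom para to C1. So you are looking at a benzylic alcohol, and both of its transferred hydrogens sit on neighbouring atoms, H1 on C1 and H6 on O6. What sits on the other molecule? C7 carries a methyl group and one hydrogen, and it is joined by a double bond to N8. N8 carries a methyl group and, as drawn, no hydrogen at all. Each end of that double bond therefore has one methyl group next to it, and the two atoms C7 and N8 are the ones that receive the hydrogens.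

As drawn, from left to right, this step is an uncatalysed transfer of two hydrogens from an alcohol to an imine.

Now follow the atoms across the arrow. Where does H1 go? It moves from carbon to carbon: H1-C1 breaks and H1-C7 forms. Where does H6 go? It moves from oxygen to nitrogen: O6-H6 breaks and H6-N8 forms. That makes two bonds that form and two that break, and each of the four is a bond to hydrogen. What happens to the heavy atoms? They stay joined as they were, and the bonds between them change their order: C1-O6 rises to a double bond and C7-N8 drops to a single bond. No bond between the two molecules remains on the right-hand side.

Read the products with the same care. The first is `[O:6]=[CH:1]c1ccc(Br)cc1`, an aldehyde: C1 still bears the brominated ring and its one remaining hydrogen, and O6 is now a carbonyl oxygen with no hydrogen on it. The second is `C[CH2:7][NH:8]C`, a secondary amine: C7 has become the methylene carbon of an ethyl group, with the former H1 as its new hydrogen, and N8 bears that ethyl group, its methyl group and the former H6.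

Counted from the complex of the two partners, the energies are electronic, at B3LYP-D3(BJ)/def2-SVP in the gas phase; how far a bond has come is measured by the share made of its change in Wiberg bond order from end to end of the path. The step has a barrier of 32.0 kcal/mol and a reaction energy of +0.3 kcal/mol. The saddle point has H1-C7 at 1.56 Å (bond order 0.30), H6-N8 at 1.14 Å (bond order 0.61), H1-C1 at 1.26 Å (bond order 0.61) and O6-H6 at 1.39 Å (bond order 0.28). At the saddle point the four forming and breaking bonds have come 48% of their way on the mean; its class, 38 steps computed alike, has a median of 52%, with eight of ten from 49% to 56%: this step lies at the lower edge of that span, within a point of its end. Up to a reaction energy of +2.2 kcal/mol, their median, these steps make up the less uphill half, with saddle points at a median of 50%; the other half at 53%: in this class the bonds have come less far at the saddle points of the less uphill steps; this step is of the less uphill half. Three classes computed alike, in the order of their median reaction energies, each with that median and with the median of how far the bonds have come at its saddle points: 123 steps of the kind a 1,3-dipolar cycloaddition of an azomethine ylide to an alkyne: -67.2 kcal/mol, 21%; 32 steps of the kind a cycloreversion of a primary ozonide to a carbonyl oxide and a carbonyl compound: -10.1 kcal/mol, 54%; this step's own class, 38 steps: +2.2 kcal/mol, 52%. In this step's class the bonds have come within 4 points of the class's median in eight of ten or more of the steps: so much to allow for on a next step of the class; less far the less uphill that next step is.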